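Let us start at the board with `CC(=O)O[C:6]1=[CH:4][C:7](=O)[C@H:9]1C#N`, a four-membered ring, and read what hangs on it. C6 carries the oxygen of the ester group and is joined by the ring double bond to C4, which bears one hydrogen. C7, the next ring atom, is the carbonyl carbon. C9 closes the ring between C7 and C6, and it carries one hydrogen and the cyano group. So the carbon with the cyano group has the carbonyl carbon on one side and the ester-bearing carbon on the other. The whole change, written on one line, is `CC(=O)O[C:6]1=[CH:4][C:7](=O)[C@H:9]1C#N>>CC(=O)O/[C:6]([CH:4]=[C:7]=O)=[CH:9]/C#N`. As drawn, from left to right, this step is an electrocyclic ring opening of a cyclobutenone to a vinylketene.

Let us read the two sides against each other. C7-C9 breaks, and the ring is gone. C7-C4 rises to a double bond, so C7 keeps its oxygen and becomes the ketene carbon. C6-C9 rises to a double bond as well, and C4-C6 drops to a single bond. One bond breaks and none forms as drawn; the other three bonds change only in order. The ester group stays on C6 and the cyano group stays on C9, so both now sit at the two ends of C6-C9.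

What would one expect from these structures, with a marker in hand and no computer? The forecaster reasoned that C9 would have to rotate as C7-C9 stretches. It expected the cyano group to swing inward during that rotation. The forecaster thought a small linear group should tolerate that motion at low cost. It also expected the oxygen on C6 and the carbonyl to help. The forecaster concluded that the barrier should stay close to that of a bare cyclobutenone. The forecaster judged the passage from ring conjugation to vinylketene to be roughly energy neutral, so it expected a central transition state. It pictured C9 partly rotated at that point, and it expected neither an early nor a late saddle. The forecaster pictured bond breaking and rotation happening together across a single saddle. It inferred that the path should run in one stage, with no intermediate on the way.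

Now we turn to the calculation, where the level is B3LYP-D3(BJ)/def2-SVP in the gas phase and the energies are given in electronic energy, unless something else is named; a barrier is counted from the minimum at the reactant end of the path. For what comes, charges are IAO charges and bond orders are Wiberg bond orders in the IAO basis.

The bond to keep our eye on along the path is C7-C9, the one that breaks. 6% into the stretch of the path in which the bonds change, the electronic energy at B3LYP-D3(BJ)/def2-SVP in the gas phase stands at 7.6 kcal/mol above the minimum at the reactant end of the path; C7-C9 is 1.70 Å long (bond order 0.77).

We move on along the path and look at that same bond again. 48% into that stretch the energy stands at 18.4 kcal/mol; C7-C9 is 2.10 Å long (bond order 0.44).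

The point at 48% of that stretch is not the path's end: its energy stands 24.3 kcal/mol above the minimum at the product end of the path. The calculation gives a reaction energy in electronic energy between the minima at the two ends of the path at B3LYP-D3(BJ)/def2-SVP in the gas phase that comes to -5.9 kcal/mol.

How high is the summit of this path? For the summit we have a barrier of 18.9 kcal/mol in electronic energy above the minimum at the reactant end of the path at B3LYP-D3(BJ)/def2-SVP in the gas phase. Beside it we set a barrier of 22.1 kcal/mol in electronic energy above the minimum at the reactant end of the path at ωB97M-V/def2-TZVP//B3LYP-D3(BJ)/def2-SVP in the gas phase. The blind forecast of 27.0 kcal/mol for the barrier in electronic energy above the minimum at the reactant end of the path at B3LYP-D3(BJ)/def2-SVP in the gas phase came out 8.1 kcal/mol too high.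

Where does the transition state lie? The transition state comes at 57% of the stretch of the path in which the bonds change. The blind forecast that the transition state would be central does not hold: judged by how far the bond changes have come, the transition state is late.

And the course of the bond changes along the path? The forecast that the path would run in one stage holds: along the path the bonds change in one stage.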